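Read from the drawn reaction `C/[N:6]=[C:3](\C(F)F)[O:9][C:8](C)=O>>C[N:6]([C:3](C(F)F)=[O:9])[C:8](C)=O`, a difluoromethyl group sits on C3 and a methyl group on N6, while C8 carries a methyl group and a carbonyl oxygen. The step drawn here, read from left to right, is a Mumm rearrangement. The reactant is an open chain with no ring and no formal charge. C3 holds a double bond to N6, a single bond to O9 and a single bond to the difluoromethyl carbon. O9 links C3 to C8, so the acetyl group, C8 with its methyl group and carbonyl oxygen, stands on oxygen. N6 bears its methyl group and no acyl group. The drawn configuration places that methyl group on the same side of the C3-N6 double bond as the difluoromethyl group, with O9 on the opposite side. N6 and O9 are both bonded to C3, so the acetyl group passes between two atoms that share one neighbour. Four atoms take part in the change of bonds: N6, C3, O9 and C8. The N6-C8 bond forms and the O9-C8 bond breaks. C3-O9 rises to a double bond, and C3-N6 drops to a single bond. No hydrogen changes its place, and the difluoromethyl group and both methyl groups keep their attachments. The product is an open-chain imide of the same formula: N6 now bears three carbons, namely its methyl carbon, C3 and C8, and C3 is a carbonyl carbon with O9 as its oxygen. Gas phase, electronic energies, barriers from the reactant at its lowest located minimum; the geometries come from B3LYP-D3(BJ)/def2-SVP. From B3LYP/def2-SVP to B3LYP-D3(BJ)/def2-SVP this step's barrier goes from 19.7 kcal/mol to 19.2 kcal/mol: by -0.5 kcal/mol. The class's own record, 110 steps computed alike: a median move of -1.0 kcal/mol, eight of ten from -2.0 kcal/mol to +0.3 kcal/mol: this step lies inside that span. What to allow for on a next step of this class computed alike: 1.3 kcal/mol around the barrier at B3LYP/def2-SVP with the class's median added, as in eight of ten or more of these steps. For this step the sum is 18.7 kcal/mol and the barrier at B3LYP-D3(BJ)/def2-SVP 19.2 kcal/mol: 0.5 kcal/mol apart, within the allowance; without the median added the miss is 0.5 kcal/mol; this step is itself among the 110 steps counted.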